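`C=[C:8](C)[N:7]([N:6]=[NH2+])[NH-:3]`

Two bonds carry this step: N6-C8 forms and C8-N7 breaks. Nothing is granted beyond that until a number stands behind it.

The reactant is `C=[C:8](C)[N:7]([N:6]=[NH2+])[NH-:3]`. C8 is the inner carbon of an isopropenyl group, and it is bonded to N7. N7 also holds the anionic N3 and the nitrogen N6, which is doubly bonded to a terminal cationic nitrogen. The product is `[H]/[N:3]=[N:7]/[N:6](N)[C:8](=C)C`. There the isopropenyl group stands on N6, the terminal nitrogen has become a neutral amino group on N6, and N7 is left between N3 and N6. The carbon group moves from one nitrogen to the neighbouring one. The reacting atoms N6, N7 and C8 make a ring of three atoms at the transition state. The third bond, N7-N3, rises to a double bond in the drawn product.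

What has to be known? How high is the barrier? Where on the path does the transition state lie? Does the shift pass through any resting place between the two nitrogens? And where do the atoms stand at the two ends of the stretch in which the bonds change?

Two conventions come before any number. On the energies, the level is B3LYP-D3(BJ)/def2-SVP in the gas phase and the energies are given in electronic energy, unless something else is named; a barrier is counted from the minimum at the reactant end of the path. On the bonds, the bond orders are of Wiberg's kind, in the IAO basis.

Start at the reactant end and look at C8 and its distances to the two nitrogens. The calculation finds that at 1% of the stretch of the path in which the bonds change the electronic energy at B3LYP-D3(BJ)/def2-SVP in the gas phase is 22.3 kcal/mol above the minimum at the reactant end of the path, with N6-C8 at 2.12 Å (bond order 0.05), C8-N7 at 1.48 Å (0.90).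

The next thing to ask is how the path is built, whether there is a stop on the way. On this, the path runs in one stage.

Then the position of the top. Along the path, the transition state lies at 28% of the stretch of the path in which the bonds change. What does C8 look like there, held between two nitrogens? In the optimised saddle point geometry, at 28% of the stretch of the path in which the bonds change the electronic energy at B3LYP-D3(BJ)/def2-SVP in the gas phase is 41.8 kcal/mol above the minimum at the reactant end of the path, with N6-C8 at 1.87 Å (bond order 0.40), C8-N7 at 1.77 Å (0.49). How is that position to be judged? By the computed bond orders, judged by how far the bond changes have come, the transition state is central.

A sceptic also wants to know where each of the two bonds passes its own midpoint. For the new bond, N6-C8 is half changed at 33% of the stretch of the path in which the bonds change. For the old one, C8-N7 is half changed at 28% of that stretch.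

Now the height. The migration of the isopropenyl group has a barrier in electronic energy above the minimum at the reactant end of the path at B3LYP-D3(BJ)/def2-SVP in the gas phase that comes to 41.8 kcal/mol. Does one functional alone speak here? A second single-point treatment on the same geometries yields a barrier in electronic energy above the minimum at the reactant end of the path at ωB97M-V/def2-TZVP//B3LYP-D3(BJ)/def2-SVP in the gas phase that comes to 40.5 kcal/mol.

What remains is the product side. Look again at C8, now at its distance to N6 and at what is left of its link to N7. Beyond the top, at 75% of the stretch of the path in which the bonds change the electronic energy at B3LYP-D3(BJ)/def2-SVP in the gas phase is 4.4 kcal/mol above the minimum at the reactant end of the path, with N6-C8 at 1.47 Å (bond order 0.94), C8-N7 at 2.22 Å (0.02).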